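Which bonds change in this step, `CCC[C@@H:5]([SiH3:4])[C:7](C)=[O:3]>>CCC/[CH:5]=[C:7](\C)[O:3][SiH3:4]`, and what stands at the reacting atoms on each side?

Si4-O3 is the bond to be made, and Si4-C5 is the bond to be broken. As drawn, from left to right, this step is a 1,3-shift of a silyl group from carbon to oxygen. On the left stands a ketone. Its carbonyl carbon, C7, carries a methyl group and is double-bonded to O3. The neighbouring carbon, C5, is a stereocentre as drawn: it bears the silyl group, one hydrogen and a propyl chain. Si4 carries three hydrogens, and C5 is its fourth partner on this side. On the right stands a silyl enol ether. Here C5-C7 rises to a double bond and C7-O3 drops to a single bond. O3 links C7 to Si4, and C5, with its propyl chain and its hydrogen, is now an alkene carbon with no stereocentre there.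

A reaction energy is the difference between the reactant and the product, each at its lowest located minimum; the geometries come from B3LYP-D3(BJ)/def2-SVP and stay the same at both levels; all energies are electronic energies in the gas phase. The reaction energy of this step is -5.7 kcal/mol at B3LYP-D3(BJ)/def2-SVP, -7.6 kcal/mol at ωB97M-V/def2-TZVP, a shift of -1.9 kcal/mol. Within the class, over 203 counted steps, the median shift is -1.8 kcal/mol, with eight of ten between -2.6 kcal/mol and -0.4 kcal/mol; this step, one of those counted, lies inside that span. On a further step of the class, the estimate of the reaction energy at ωB97M-V/def2-TZVP is the value at B3LYP-D3(BJ)/def2-SVP less 1.8 kcal/mol, with a margin of 1.4 kcal/mol, that span's farthest reach from its median; such a margin covers the move from one level to the other and says nothing of the error left at the second. For this step the rule yields -5.7 kcal/mol less 1.8 kcal/mol, that is -7.5 kcal/mol, where ωB97M-V/def2-TZVP gives -7.6 kcal/mol, a gap of 0.1 kcal/mol, inside the margin.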